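In the amine oxide `[CH3:3][C@@H:4](C(C)(C)C)[N+:1](C)(C)[O-:7]`, a tert-butyl group, a methyl group and one hydrogen sit on the carbon C4, which is also bonded to N1. N1 bears two further methyl groups and the oxygen O7; it carries a formal positive charge, and O7 a formal negative one. The step as drawn is `CC(C)(C)[C@H:4]([CH3:3])[N+:1](C)(C)[O-:7]>>CC(C)(C)[CH:4]=[CH2:3].C[N:1](C)[OH:7]`. As drawn, from left to right, this step is a Cope elimination. The methyl group on C4 has C3 as its carbon, and H3 is one of the three hydrogens on C3. H3 passes from C3 to O7: the C3-H3 bond breaks and a new O7-H3 bond forms. The C4-N1 bond breaks in the same step, and C3-C4 rises to a double bond. C4, a stereocentre in the amine oxide, is an alkene carbon in the product `[CH2:3]=[CH:4]C(C)(C)C`, where C3 is a methylene end. The second product is dimethylhydroxylamine, `C[N:1](C)[OH:7]`, in which O7 bears the former H3 and stays bonded to N1. Both products are neutral. Every barrier is taken from the reactant at its lowest located minimum; no structure was relaxed in a solvent model: each such model acts on the gas-phase geometries as they are; every barrier here is an electronic energy at B3LYP-D3(BJ)/def2-SVP. This step's barrier is 16.6 kcal/mol in the gas phase and 18.7 kcal/mol in a conductor-like polarizable continuum model of toluene, a shift of +2.1 kcal/mol with the change of medium. Across the 73 steps counted in this class, the same change of medium shifts the barrier by +2.4 kcal/mol in the median, and by +1.4 kcal/mol to +3.0 kcal/mol in eight of ten; this step belongs to those counted and lies within that span. If a further step of this class is in question, the barrier in the gas phase plus 2.4 kcal/mol serves as the estimate of the one in the conductor-like model of toluene; the margin on that is 1.0 kcal/mol, the farthest that the span runs from its median; the margin takes up the spread of the shift: how near a continuum model comes to a real solvent is another matter. Carried out on this step, the rule gives 16.6 kcal/mol plus 2.4 kcal/mol, that is 19.0 kcal/mol; the barrier computed in the conductor-like model of toluene is 18.7 kcal/mol; the gap, 0.3 kcal/mol, lies inside the margin; without the 2.4 kcal/mol of the rule the gap is 2.1 kcal/mol. This step's gas-phase barrier is better taken from ωB97M-V/def2-TZVP, which on the same geometries gives 25.8 kcal/mol.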